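`CCC[C:9]#[N+:6][S-:3].c1csc([C:1]#[CH:7])c1`

Two bonds have to be made in this case, C9-C1 and S3-C7, and the reaction as drawn is `CCC[C:9]#[N+:6][S-:3].c1csc([C:1]#[CH:7])c1>>CCC[c:9]1[n:6][s:3][cH:7][c:1]1-c1cccs1`. As drawn, from left to right, this step is a 1,3-dipolar cycloaddition of a nitrile sulfide to an alkyne. In the first partner, C9 carries the propyl group and is drawn with a triple bond to N6. N6 bears the positive formal charge and is joined to S3, which bears the negative one. In the second partner, C1 carries the thiophene ring and is drawn with a triple bond to C7, the terminal carbon, which bears a hydrogen.

Each new bond joins one end of the chain C9, N6, S3 to one end of the pair C1, C7. C9 becomes bonded to the carbon that carries the thiophene ring, and S3 to the carbon that carries the hydrogen. Neither C9-N6 nor C1-C7 comes apart: both are drawn as triple bonds on the left and as ring bonds on the right. The product holds a new five-membered ring, with the propyl group and the thiophene ring on neighbouring ring carbons.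

The drawing fixes this connectivity and nothing beyond it. Energies and distances along the way have to come from the calculation, and this discussion keeps to those.

What follows is electronic energy at B3LYP-D3(BJ)/def2-SVP in the gas phase wherever nothing else is named, with each barrier counted from the complex of the two partners. By bond order is meant the Wiberg bond order in the IAO basis, by charge the IAO charge.

How far apart are C9 and C1, and S3 and C7, near the start of the stretch in which the bonds change? 3% into the stretch of the path in which the bonds change, the electronic energy at B3LYP-D3(BJ)/def2-SVP in the gas phase stands at 9.5 kcal/mol above the complex of the two partners; C9-C1 is 2.76 Å long (bond order 0.04), S3-C7 is 2.77 Å long (0.11).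

Where does the transition state lie? The transition state lies at 29% of the stretch of the path in which the bonds change. Judged by how far the bond changes have come, the transition state is early. Along the path the bonds change in one stage.

How high does the transition state stand? The calculation gives a barrier of 15.2 kcal/mol in electronic energy above the complex of the two partners at B3LYP-D3(BJ)/def2-SVP in the gas phase. Beside it stands a barrier of 18.2 kcal/mol in electronic energy above the complex of the two partners at ωB97M-V/def2-TZVP//B3LYP-D3(BJ)/def2-SVP in the gas phase.

How do C9-C1 and S3-C7 stand beyond the transition state? 52% into the stretch of the path in which the bonds change, the electronic energy at B3LYP-D3(BJ)/def2-SVP in the gas phase stands at 5.6 kcal/mol above the complex of the two partners; C9-C1 is 2.06 Å long (bond order 0.56), S3-C7 is 2.35 Å long (0.63). The point at 52% of that stretch is not the path's end: its energy stands 74.5 kcal/mol above the minimum at the product end of the path. The step as a whole has a reaction energy in electronic energy between the minima at the two ends of the path at B3LYP-D3(BJ)/def2-SVP in the gas phase that comes to -68.9 kcal/mol.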